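`FC(F)(F)c1cccc(C[S:6][O:2][CH2:8][C:1]#[CH:7])c1`

Both reactions keep the same reacting chain: S6 bound to O2, O2 bound to the methylene carbon C8, C8 bound to C1, and C1 triply bound to the terminal carbon C7. What has to be known at the outset is what happens to that chain. Drawn for the 3-(trifluoromethyl)phenyl member, the step is `FC(F)(F)c1cccc(C[S:6][O:2][CH2:8][C:1]#[CH:7])c1>>FC(F)(F)c1cccc(C[S@@:6]([CH:7]=[C:1]=[CH2:8])=[O:2])c1`. C7-S6 forms, C8-O2 breaks, and the reacting atoms form a ring of five atoms at the transition state. The other member starts from `C#CCOSCC1CCCC1`.

The one change sits on the methylene carbon attached to S6, an atom that gains a bond: this methylene carries a 3-(trifluoromethyl)phenyl group in one reaction and a cyclopentyl group in the other. The changed group is therefore next to a reacting atom, and on none itself. Three questions are open. Does the swap touch the barrier at all? Do the forming and breaking bonds respond? Does the charge on S6 differ?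

Energies are given in electronic energy at ωB97M-V/def2-TZVP//B3LYP-D3(BJ)/def2-SVP in the gas phase, unless something else is named, and a barrier is counted from the reactant at its lowest located minimum. The barrier comes up for inspection now, and in the calculation from the 3-(trifluoromethyl)phenyl member to the cyclopentyl member the barrier in electronic energy above the reactant at its lowest located minimum at ωB97M-V/def2-TZVP//B3LYP-D3(BJ)/def2-SVP in the gas phase goes down by 1.5 kcal/mol, from 24.2 kcal/mol to 22.7 kcal/mol. Does that difference hang on the method? The barrier in electronic energy above the reactant at its lowest located minimum at B3LYP-D3(BJ)/def2-SVP in the gas phase for the 3-(trifluoromethyl)phenyl member, 22.0 kcal/mol, and that for the cyclopentyl member, 22.5 kcal/mol, are about the same.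

Looking inside the two transition states takes a convention for bonds and charges: the charges are IAO charges and the bond orders are of Wiberg's kind, in the IAO basis, at B3LYP-D3(BJ)/def2-SVP. Where does each saddle point stand on its path? The transition state is central in both members.

The changed group stands beside S6. The bond to ask about now is C7-S6, the new bond at that atom. In the calculation, the share of its change in bond order that C7-S6 has made at the transition state of the cyclopentyl member, 52%, is larger than that at the transition state of the 3-(trifluoromethyl)phenyl member, 44%. A sceptic wants this set against the breaking bond, C8-O2. For one member the comparison comes directly: at the transition state of the 3-(trifluoromethyl)phenyl member, C8-O2 and C7-S6 are about equally far along. Across the pair, the calculation says that the two members are about the same in the share of its change in bond order that C8-O2 has made, the charge on C7, the charge on C8 and the charge on O2, all at the transition state.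

Where does each step end? The reaction energy in electronic energy between the separate, relaxed molecules of the two sides at ωB97M-V/def2-TZVP//B3LYP-D3(BJ)/def2-SVP in the gas phase for the cyclopentyl member, -2.8 kcal/mol, is higher than that for the 3-(trifluoromethyl)phenyl member, -4.9 kcal/mol.

The atom beside the changed group remains to be checked. The charge on S6 at the transition state of the cyclopentyl member, 0.68 e, is more positive than that at the transition state of the 3-(trifluoromethyl)phenyl member, 0.64 e. Does the charge on S6 go along with the barrier here?

In this pair the lower barrier in electronic energy above the reactant at its lowest located minimum at ωB97M-V/def2-TZVP//B3LYP-D3(BJ)/def2-SVP in the gas phase goes with the more positive charge on S6 at the transition state.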